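`C[C:2](=[O:1])[C:8](c1ccccn1)=[C:4]=[O:10].CO[C:6]#[CH:5]>>CO[c:6]1[c:4](=[O:10])[c:8](-c2ccccn2)[c:2](C)[o:1][cH:5]1`

`C[C:2](=[O:1])[C:8](c1ccccn1)=[C:4]=[O:10].C[C:6]#[CH:5]>>C[c:2]1[o:1][cH:5][c:6](C)[c:4](=[O:10])[c:8]1-c1ccccn1`

Taken from left to right as drawn, each of the two reactions is a [4+2] cycloaddition of an alpha-oxoketene with an alkyne to a 4H-pyran-4-one.

One group separates the two reactions: a methoxy group in the methoxy member, a methyl group in the methyl member. The left-hand side of each holds two molecules. One is the alpha-oxoketene, the same in both: C8 is doubly bonded to C4, and C4 doubly bonded to O10. C8 also bears a pyridine ring, attached through the carbon next to the ring nitrogen, and an acetyl group whose carbonyl is C2 and O1. The other molecule is an alkyne with its triple bond between C5 and C6 and a hydrogen on C5.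

The right-hand side of each holds one molecule with a six-membered ring. Going round that ring, O1 is bonded to C2, C2 to C8, C8 to C4, C4 to C6, C6 to C5, and C5 to O1. Two bonds are new on this side: O1-C5 forms and C4-C6 forms. No pair of atoms bonded on the left-hand side comes apart. O1-C2 drops to a single bond, C8-C4 drops to a single bond, C5-C6 drops to a double bond, and C2-C8 rises to a double bond.

The changed group sits directly on C6, an atom whose bonds change: on the left-hand side at one end of the triple bond, on the right-hand side on the ring carbon between C4 and C5. The methoxy member attaches it to C6 through its oxygen, the methyl member through its carbon.

A reaction energy is, for both members, the difference between the separate, relaxed molecules of the two sides, left-hand side subtracted from right-hand side; reactants and products keep their gas-phase structures, and the solvent model is applied to these in a single-point calculation; only the medium changes; the reaction energies stay electronic and at B3LYP-D3(BJ)/def2-SVP; lower means more negative or less positive, and a lower member is named only where the two differ by more than 1.0 kcal/mol.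

In the gas phase the reaction energy of the methoxy member is -64.6 kcal/mol and that of the methyl member -60.9 kcal/mol, so that the methoxy member lies 3.7 kcal/mol lower.

In a conductor-like polarizable continuum model of acetonitrile the methoxy member shows a reaction energy of -64.7 kcal/mol, the methyl member one of -59.3 kcal/mol: a difference of 5.4 kcal/mol, and the methoxy member lies lower.

Subtracting the methoxy member's reaction energy from the methyl member's gives the energy of a formal exchange: the methyl member's reaction forwards, the methoxy member's backwards.

As the medium changes, the methoxy member's reaction energy shifts by -0.1 kcal/mol, the methyl member's by +1.6 kcal/mol; the difference reads +3.7 kcal/mol in the gas phase and +5.4 kcal/mol in the conductor-like model of acetonitrile and so changes by 1.7 kcal/mol.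

For this class the count runs over 335 pairs, which draw on 231 reactions: 0.4 kcal/mol is the median size of a difference's change, 0.9 kcal/mol that of a reaction energy's shift; in eight pairs out of ten the change is 1.1 kcal/mol or less; a lower member can be named in the gas phase in 218 pairs: in the conductor-like model of acetonitrile the same member is lower in 197, the other in 1, and the call is too close in 20; the pairs counted for the class include this pair.

For a pair of the class that was not counted, the difference in the gas phase serves as the estimate in the conductor-like model of acetonitrile, to within 1.1 kcal/mol eight times out of ten; of the 218 ranked pairs the ranking survives in 197; single reaction energies are shifted at least twice as much, 0.9 kcal/mol against 0.4 kcal/mol in the median; agreement between the two settings is counted; the accuracy of the continuum model is a separate matter.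

This pair's own difference changes by 1.7 kcal/mol between the two settings, outside the rule's 1.1 kcal/mol; in the gas phase as in the conductor-like model of acetonitrile, the lower reaction energy belongs to the methoxy member.

How often such an estimate holds was counted on some computed cases of the class; for further cases it may hold less often.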